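`C[n:8]1[n:3][c:4](-c2ccc(F)cc2)[o:2][c:9]1=O`

Look at the ring first. It has five members: N8, N3, C4, O2 and C9. A methyl group sits on N8, a fluorophenyl group sits on C4, and C9 carries a carbonyl oxygen outside the ring, with N8 and O2 as its neighbours inside it.

The reaction as drawn is `C[n:8]1[n:3][c:4](-c2ccc(F)cc2)[o:2][c:9]1=O>>C[N-:8][N+:3]#[C:4]c1ccc(F)cc1.O=[C:9]=[O:2]`. The step drawn here, read from left to right, is a loss of carbon dioxide from a 1,3,4-oxadiazol-2(3H)-one to a nitrile imine.

Two bonds have to break for that: C4-O2 and N8-C9. Those two cuts free C9 with both of its oxygens, and C9-O2 rises to a double bond in the carbon dioxide. The fragment left behind keeps the methyl group on N8 and the fluorophenyl group on C4. The drawing gives it a negative charge on N8 and a positive charge on N3. C4-N3, drawn double in the ring, is drawn triple in the product.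

As a chemist, I want one figure for how hard this is. How high is the saddle point? From which point is the climb counted? Does the figure stay put when the method changes, or when a solvent is added?

For the count, barriers are counted from the reactant at its lowest located minimum; unless something else is named they are given in electronic energy, in the gas phase, at ωB97M-V/def2-TZVP//B3LYP-D3(BJ)/def2-SVP. In the calculation, the ring faces a 60.7 kcal/mol barrier in electronic energy above the reactant at its lowest located minimum at ωB97M-V/def2-TZVP//B3LYP-D3(BJ)/def2-SVP in the gas phase.

The starting point comes next. One molecule sets out here, so there is no pair of partners to pull apart and no complex to count from. The path does have a minimum of its own at the reactant end. The calculation has a 60.7 kcal/mol barrier in electronic energy above the minimum at the reactant end of the path at ωB97M-V/def2-TZVP//B3LYP-D3(BJ)/def2-SVP in the gas phase.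

Next, the method. The geometries stay fixed and only the energy recipe changes. The barrier in electronic energy above the reactant at its lowest located minimum in the gas phase, always with the saddle point and the minima on both sides as optimised at B3LYP-D3(BJ)/def2-SVP, comes to 54.9 kcal/mol at B3LYP-D3(BJ)/def2-SVP, 58.7 kcal/mol at M06-2X/6-311+G(d,p), 61.0 kcal/mol at PBE0-D3(BJ)/def2-SVP, 62.1 kcal/mol at ωB97X-D/def2-SVP and 60.7 kcal/mol at ωB97M-V/def2-TZVP. Taking the geometry's own level as the reference, in electronic energy in the gas phase, the change from B3LYP-D3(BJ)/def2-SVP to M06-2X/6-311+G(d,p)//B3LYP-D3(BJ)/def2-SVP raises the barrier, counted from the reactant at its lowest located minimum, by 3.8 kcal/mol. Keeping that reference, in electronic energy in the gas phase, the change from B3LYP-D3(BJ)/def2-SVP to PBE0-D3(BJ)/def2-SVP//B3LYP-D3(BJ)/def2-SVP raises the barrier, counted from the reactant at its lowest located minimum, by 6.1 kcal/mol. On the same footing, in electronic energy in the gas phase, the change from B3LYP-D3(BJ)/def2-SVP to ωB97X-D/def2-SVP//B3LYP-D3(BJ)/def2-SVP raises the barrier, counted from the reactant at its lowest located minimum, by 7.2 kcal/mol.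

Solvent comes last, in two continuum models for each of two solvents. For the first solvent, going from the gas phase to a conductor-like polarizable continuum model of toluene at B3LYP-D3(BJ)/def2-SVP, in electronic energy, lowers the barrier, counted from the reactant at its lowest located minimum, by 2.2 kcal/mol, and going from the gas phase to the SMD (solvation model based on density) continuum model of toluene at B3LYP-D3(BJ)/def2-SVP, in electronic energy, lowers the barrier, counted from the reactant at its lowest located minimum, by 1.7 kcal/mol. For the second solvent, going from the gas phase to a conductor-like polarizable continuum model of acetonitrile at B3LYP-D3(BJ)/def2-SVP, in electronic energy, lowers the barrier, counted from the reactant at its lowest located minimum, by 4.2 kcal/mol, and going from the gas phase to the SMD (solvation model based on density) continuum model of acetonitrile at B3LYP-D3(BJ)/def2-SVP, in electronic energy, lowers the barrier, counted from the reactant at its lowest located minimum, by 3.4 kcal/mol.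

Where does the step lead? The step ends with a reaction energy in electronic energy between the minima at the two ends of the path at B3LYP-D3(BJ)/def2-SVP in the gas phase that comes to 43.0 kcal/mol. The path shows a reaction energy in electronic energy between the minima at the two ends of the path at ωB97M-V/def2-TZVP//B3LYP-D3(BJ)/def2-SVP in the gas phase that comes to 49.1 kcal/mol.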